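Can the two ways of adding `[N-]=[N+]=O` across the double bond of `C1=C(C2OCCO2)CCC1` be told apart by their barriers?

Start with the atoms. In `[N-:2]=[N+:3]=[O:1]` a chain of three atoms runs from the terminal nitrogen N2 through the central nitrogen N3 to the oxygen O1. As drawn, N2 bears the negative formal charge and N3 the positive one. In `C1C[CH:4]=[C:8](C2OCCO2)C1` a ring of five carbons holds a double bond between C4 and C8. C4 carries one hydrogen. C8 carries a second ring of five atoms, two of them oxygen. The two ends of the double bond are therefore different, and so are the two ends of the chain.

Which bonds does each path make? Path 1 is drawn as `[N-:2]=[N+:3]=[O:1].C1C[CH:4]=[C:8](C2OCCO2)C1>>C1C[C@@H:4]2[O:1][N:3]=[N:2][C@:8]2(C2OCCO2)C1`. Here O1-C4 and N2-C8 form, and the product is `C1C[C@@H:4]2[O:1][N:3]=[N:2][C@:8]2(C2OCCO2)C1`, with N2 on the carbon that carries the second ring. Path 2 is drawn as `[N-:2]=[N+:3]=[O:1].C1C[CH:4]=[C:8](C2OCCO2)C1>>C1C[C@H:4]2[N:2]=[N:3][O:1][C@@:8]2(C2OCCO2)C1`. Here O1-C8 and N2-C4 form, and the product is `C1C[C@H:4]2[N:2]=[N:3][O:1][C@@:8]2(C2OCCO2)C1`, with O1 on that carbon. The two paths use the same five atoms and differ in the pairing alone. In each drawn product, the O1-N3 bond drops to a single bond. The C4-C8 bond drops to a single bond as well. O1, N3, N2, C4 and C8 close a new ring of five atoms, which shares the C4-C8 bond with the ring of five carbons.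

That leaves three things open. How far have the new bonds come at each transition state? How high does each barrier stand above the common zero? And in what do the two transition states differ?

One definition comes in here: by bond order is meant the Wiberg bond order in the IAO basis, by charge the IAO charge, at B3LYP-D3(BJ)/def2-SVP.

How far has path 1 come at its saddle point? At the reacting atoms the ring has five members on either path. Looking at the oxygen end, O1-C4 has covered 34% of the way to its product bond order at the transition state of path 1. Looking at the nitrogen end, N2-C8 has covered 41% of the way to its product bond order.

Path 2 gets the same two questions. At its oxygen end, O1-C8 has covered 31% of the way to its product bond order at the transition state of path 2. At its nitrogen end, N2-C4 has covered 43% of the way to its product bond order. Placed on the whole path, the transition state is early in both paths.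

How high are the two saddle points? Here the level is ωB97M-V/def2-TZVP//B3LYP-D3(BJ)/def2-SVP in the gas phase, energies are told in electronic energy and a barrier is measured from the separated molecules, save where something else is named. Both paths start from the same separated pair of molecules, and the calculation finds that the barrier in electronic energy above the separated molecules at ωB97M-V/def2-TZVP//B3LYP-D3(BJ)/def2-SVP in the gas phase on path 1, 26.0 kcal/mol, and that on path 2, 25.8 kcal/mol, are about the same.

So what of the opening question? Set side by side, the barrier in electronic energy above the separated molecules at ωB97M-V/def2-TZVP//B3LYP-D3(BJ)/def2-SVP in the gas phase of path 2 and that of path 1 lie 0.2 kcal/mol apart, which counts as about the same. The verdict of the calculation is that path 2 and path 1 lie too close to name a winner.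

And the two products? In the calculation, the reaction energy in electronic energy between the separate, relaxed molecules of the two sides at ωB97M-V/def2-TZVP//B3LYP-D3(BJ)/def2-SVP in the gas phase on path 1, -18.3 kcal/mol, and that on path 2, -18.7 kcal/mol, are about the same.

What can be said of the charges at the two saddle points? Begin with the two atoms of the chain that bond to the ring: the two paths are about the same in the charge on O1 and the charge on N2, all at the transition state.

The ring carbons come next, each taken with the chain atom that it bonds to. On path 1, O1 goes to C4 and N2 goes to C8, and the optimised structure carries -0.06 e on C4 at the transition state of path 1 and 0.00 e on C8. On path 2, O1 goes to C8 and N2 goes to C4, and the optimised structure carries 0.05 e on C8 at the transition state of path 2 and -0.12 e on C4.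

One question remains: what does the method used for the geometries give for the two barriers? The computed answer is that the barrier in electronic energy above the separated molecules at B3LYP-D3(BJ)/def2-SVP in the gas phase on path 1, 20.2 kcal/mol, and that on path 2, 20.0 kcal/mol, are about the same.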